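How far along its path does the saddle point of this step lie, and where does that stand among the steps of its class?

In `CCC(=O)c1ccc([C:8]#[N+:2][S-:1])cc1.Cl[C:5]#[CH:9]>>CCC(=O)c1ccc(-[c:8]2[n:2][s:1][c:5](Cl)[cH:9]2)cc1` two bonds have to be made, C8-C9 and S1-C5. The step drawn here, read from left to right, is a 1,3-dipolar cycloaddition of a nitrile sulfide to an alkyne.

Let us go through the left side one molecule at a time, and keep the labels in view. The nitrile sulfide `CCC(=O)c1ccc([C:8]#[N+:2][S-:1])cc1` offers a chain of three reacting atoms. C8 is joined to N2 by a triple bond, and N2 is joined in turn to S1, which stands at the end of the chain. As drawn, N2 bears a formal positive charge and S1 a formal negative charge. The alkyne `[CH:9]#[C:5]Cl` offers two reacting atoms, C5 and C9, joined by a triple bond.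

Now look at what each of these atoms carries. C8 bears a benzene ring, and at the position opposite C8 on that ring stands an ethyl ketone group, with its carbonyl carbon attached directly to the ring. N2 and S1 carry no further group at all. On the alkyne, C5 bears the chlorine atom and C9 bears a hydrogen atom.

With that in hand, read the two new bonds again. C8-C9 joins the carbon that bears the benzene ring to the carbon that bears the hydrogen. S1-C5 joins the sulfur to the carbon that bears the chlorine. Walk around the atoms on the right side of the arrow: C8, N2, S1, C5, C9, and back to C8.

The product `CCC(=O)c1ccc(-c2cc(Cl)sn2)cc1` therefore holds a new five-membered ring, with its nitrogen and sulfur as neighbours.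

No bond breaks in this step. C8-N2 and C9-C5 are each drawn triple on the left, and on the right each is a bond of the new ring. The nitrogen-sulfur bond stays in place, and the drawn product carries neither of the two formal charges. Each substituent stays on its own atom: C8 keeps the benzene ring, C5 keeps the chlorine, and C9 keeps the hydrogen. The ethyl ketone group is drawn unchanged on both sides.

Energies are electronic, at B3LYP-D3(BJ)/def2-SVP in the gas phase, counted from the complex of the two partners; how far a bond has come means the share made of its change in Wiberg bond order between the path's two ends. The barrier comes to 13.8 kcal/mol, the reaction energy to -79.3 kcal/mol. The saddle point has C8-C9 at 2.31 Å (bond order 0.22) and S1-C5 at 2.78 Å (bond order 0.20). On the mean the two forming bonds have come 18% of their way at the saddle point; the 205 steps of its class computed alike show a median of 18%, eight of ten between 16% and 20%: this step lies inside that span. Halved at the median of their reaction energies, -75.4 kcal/mol, these steps show a median of 17% at the saddle points of the more downhill half and of 19% in the other half: in this class the bonds have come less far at the saddle points of the more downhill steps; this step is of the more downhill half. Its class beside two others computed alike, in the order of their median reaction energies; each gives that median and the median of how far the bonds have come at the saddle points: this step's own class, 205 steps: -75.4 kcal/mol, 18%; 174 steps of the kind a 6 pi electrocyclic ring closure: -22.7 kcal/mol, 40%; 71 steps of the kind a 1,3-dipolar cycloaddition of nitrous oxide to an alkene: +0.9 kcal/mol, 42%. A next step of this step's class has 2 points to allow for around the class's median: eight of ten or more of its steps keep within that; less far the more downhill that next step is. B3LYP-D3(BJ)/def2-SVP puts this step's reaction energy too high: on the same geometries ωB97M-V/def2-TZVP gives -87.6 kcal/mol. At ωB97M-V/def2-TZVP the median reaction energy for this step's class would be about -83 kcal/mol in place of -75.4 kcal/mol. At ωB97M-V/def2-TZVP the median reaction energy for the 1,3-dipolar cycloaddition of nitrous oxide to an alkene would be about -5 kcal/mol in place of +0.9 kcal/mol, so over half of the steps counted for it are downhill, not uphill.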